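`C[Si](C)(C)C/[CH:4]=[CH:3]/[CH2:5][S@:2](C)=[O:1]`

A: On the left, S2 carries O1 and a methyl group, and it is bonded to the methylene carbon C5. C5 stands next to C3, and C3 is double-bonded to C4. On C4 sits a second methylene group, and that one bears the trimethylsilyl group. The step as drawn is `C[Si](C)(C)C/[CH:4]=[CH:3]/[CH2:5][S@:2](C)=[O:1]>>C[Si](C)(C)C[C@@H:4]([O:1][S:2]C)[CH:3]=[CH2:5]`.

B: And on the right?

A: C4 holds O1, C3, a hydrogen and that same methylene group. O1 stays on S2, and S2 keeps its methyl group. S2 is a stereocentre on the left, and C4 is one on the right.

B: Which bonds change, then?

A: C4-O1 forms and C5-S2 breaks. C3-C5 rises to a double bond, and C4-C3 and O1-S2 drop to single bonds.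

B: C3 stands between C4 and C5, so the bond that forms and the bond that breaks lie at opposite ends of a three-carbon chain. Does the step have a name?

A: The step drawn here, read from left to right, is a [2,3]-sigmatropic rearrangement of an allylic sulfoxide or selenoxide (the Mislow-Evans type).

B: What do the energies and bond orders below refer to?

A: What follows is electronic energy at B3LYP-D3(BJ)/def2-SVP in the gas phase wherever nothing else is named, with each barrier counted from the minimum at the reactant end of the path. By bond order is meant the Wiberg bond order in the IAO basis.

B: Then follow the atoms along the path: O1 and C4 for the bond that forms, C5 and S2 for the bond that breaks.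

A: 25% into the stretch of the path in which the bonds change, the electronic energy at B3LYP-D3(BJ)/def2-SVP in the gas phase stands at 9.8 kcal/mol above the minimum at the reactant end of the path; C4-O1 is 2.37 Å long (bond order 0.14), C5-S2 is 2.23 Å long (0.56).

B: Do those two bonds change together, or one after the other?

A: Along the path C5-S2 changes before C4-O1. C5-S2 is half changed at 43% of the stretch of the path in which the bonds change, and C4-O1 is half changed at 63% of that stretch.

B: Where does the transition state lie?

A: The transition state comes at 54% of that stretch.

B: How far have the bond changes come there?

A: Judged by how far the bond changes have come at the transition state, 50% on average (under 40% early, over 60% late), the transition state is central; the per cent of the stretch says where it lies on the way, which is another measure.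

B: Which of C4-O1 and C5-S2 has come further at that point?

A: At the transition state, C5-S2 is further along than C4-O1.

B: How high is that saddle point?

A: In the calculation the climb comes out as a 13.5 kcal/mol barrier in electronic energy above the minimum at the reactant end of the path at B3LYP-D3(BJ)/def2-SVP in the gas phase. Beside it stands a 25.8 kcal/mol barrier in electronic energy above the minimum at the reactant end of the path at ωB97M-V/def2-TZVP//B3LYP-D3(BJ)/def2-SVP in the gas phase.

B: What do C4-O1 and C5-S2 look like beyond the transition state?

A: 76% into the stretch of the path in which the bonds change, the electronic energy at B3LYP-D3(BJ)/def2-SVP in the gas phase stands at 10.3 kcal/mol above the minimum at the reactant end of the path; C4-O1 is 1.76 Å long (bond order 0.64), C5-S2 is 2.75 Å long (0.13). At 76% of that stretch the path is not yet at its end: the energy there lies 15.7 kcal/mol above the minimum at the product end of the path. The calculation assigns the step a reaction energy in electronic energy between the minima at the two ends of the path at B3LYP-D3(BJ)/def2-SVP in the gas phase that comes to -5.4 kcal/mol. Oxidised sulfur needs a larger basis than def2-SVP. This step's reaction energy is better taken from ωB97M-V/def2-TZVP, which on the same geometries gives +2.5 kcal/mol. In electronic energy the step is therefore uphill, not downhill.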